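In `O=c1o[cH:9][cH:6][cH:5][cH:7]1.Cl[CH:1]=[CH2:8]>>O=C1O[C@H:9]2[CH:6]=[CH:5][C@@H:7]1[C@H:1](Cl)[CH2:8]2`, C9 carries the ring oxygen of the pyrone, C7 stands next to its carbonyl carbon, C1 carries the chlorine and C8 is the methylene end of the alkene. C5 and C6 are the two ring carbons between C7 and C9, each with one hydrogen. Two bonds form, C7-C1 and C9-C8, so the carbon bearing the chlorine becomes attached to the ring carbon beside the carbonyl group, and the methylene end to the ring carbon beside the oxygen. In the same step C5-C6 rises to a double bond, C7-C5 and C6-C9 each drop to a single bond, and C1-C8 drops to a single bond. The carbonyl carbon and the ring oxygen stay in the product as a link between C7 and C9, and the chlorine stays on C1. As drawn, from left to right, this step is a Diels-Alder reaction of a 2-pyrone with an alkene.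

The structures leave the energies open. How high is the barrier of this step, what reaction energy goes with it, and how far do both numbers differ from one level of theory to another? The saddle point and the minima on both sides were optimised at B3LYP-D3(BJ)/def2-SVP, and every other level named below is a single point on those structures. What follows concerns this one saddle point alone.

The level is B3LYP-D3(BJ)/def2-SVP in the gas phase, the energies are given in electronic energy and a barrier is counted from the separated molecules, unless something else is named. The climb to the saddle point comes to a 17.2 kcal/mol barrier at B3LYP-D3(BJ)/def2-SVP in the gas phase, in electronic energy, above the separated molecules. The whole step comes out with a -26.9 kcal/mol reaction energy at B3LYP-D3(BJ)/def2-SVP in the gas phase, in electronic energy, between the separate, relaxed molecules of the two sides.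

The basis set is the first thing to vary, while the functional of the optimisation stays in place. On those geometries the step then shows a 20.8 kcal/mol barrier at B3LYP-D3(BJ)/def2-TZVP//B3LYP-D3(BJ)/def2-SVP in the gas phase, in electronic energy, above the separated molecules. For the whole step the same geometries yield a -20.7 kcal/mol reaction energy at B3LYP-D3(BJ)/def2-TZVP//B3LYP-D3(BJ)/def2-SVP in the gas phase, in electronic energy, between the separate, relaxed molecules of the two sides. In electronic energy in the gas phase, the change from B3LYP-D3(BJ)/def2-SVP to B3LYP-D3(BJ)/def2-TZVP//B3LYP-D3(BJ)/def2-SVP raises the barrier, counted from the separated molecules, by 3.6 kcal/mol.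

A second functional is then taken with each of these two basis sets in turn, beginning with the basis set of the optimisation. Here the calculation finds a 14.2 kcal/mol barrier at PBE0-D3(BJ)/def2-SVP//B3LYP-D3(BJ)/def2-SVP in the gas phase, in electronic energy, above the separated molecules. The whole step stands at a -36.8 kcal/mol reaction energy at PBE0-D3(BJ)/def2-SVP//B3LYP-D3(BJ)/def2-SVP in the gas phase, in electronic energy, between the separate, relaxed molecules of the two sides. In electronic energy in the gas phase, the change from B3LYP-D3(BJ)/def2-SVP to PBE0-D3(BJ)/def2-SVP//B3LYP-D3(BJ)/def2-SVP lowers the barrier, counted from the separated molecules, by 3.0 kcal/mol.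

With the other basis set, the same geometries yield a 17.0 kcal/mol barrier at PBE0-D3(BJ)/def2-TZVP//B3LYP-D3(BJ)/def2-SVP in the gas phase, in electronic energy, above the separated molecules. The whole step stands at a -31.9 kcal/mol reaction energy at PBE0-D3(BJ)/def2-TZVP//B3LYP-D3(BJ)/def2-SVP in the gas phase, in electronic energy, between the separate, relaxed molecules of the two sides. In electronic energy in the gas phase, the change from B3LYP-D3(BJ)/def2-SVP to PBE0-D3(BJ)/def2-TZVP//B3LYP-D3(BJ)/def2-SVP moves the barrier, counted from the separated molecules, by 0.2 kcal/mol: the two values count as about the same.

Two levels remain, both with that same basis set and each with a functional of its own. The first of them yields a 21.4 kcal/mol barrier at ωB97M-V/def2-TZVP//B3LYP-D3(BJ)/def2-SVP in the gas phase, in electronic energy, above the separated molecules. Its value for the whole step is a -31.3 kcal/mol reaction energy at ωB97M-V/def2-TZVP//B3LYP-D3(BJ)/def2-SVP in the gas phase, in electronic energy, between the separate, relaxed molecules of the two sides. In electronic energy in the gas phase, the change from B3LYP-D3(BJ)/def2-SVP to ωB97M-V/def2-TZVP//B3LYP-D3(BJ)/def2-SVP raises the barrier, counted from the separated molecules, by 4.2 kcal/mol.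

The remaining level yields a 24.2 kcal/mol barrier at ωB97X-D/def2-TZVP//B3LYP-D3(BJ)/def2-SVP in the gas phase, in electronic energy, above the separated molecules. For the whole step it yields a -27.8 kcal/mol reaction energy at ωB97X-D/def2-TZVP//B3LYP-D3(BJ)/def2-SVP in the gas phase, in electronic energy, between the separate, relaxed molecules of the two sides. In electronic energy in the gas phase, the change from B3LYP-D3(BJ)/def2-SVP to ωB97X-D/def2-TZVP//B3LYP-D3(BJ)/def2-SVP raises the barrier, counted from the separated molecules, by 7.0 kcal/mol.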